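`[CH:2]#[N+:5][CH2-:9].FC(F)C[C:7]#[CH:6]>>FC(F)C[C:7]1=[CH:6][CH:2]=[N:5][CH2:9]1`

`COc1ccc([C:2]#[N+:5][CH2-:9])cc1.FC(F)C[C:7]#[CH:6]>>COc1ccc([C:2]2=[N:5][CH2:9][C:7](CC(F)F)=[CH:6]2)cc1`

As drawn, from left to right, either reaction is a 1,3-dipolar cycloaddition of a nitrile ylide to an alkyne.

A single group separates the two structures: the substituent on C2 of the nitrile ylide is a hydrogen atom in the hydrogen member and a 4-methoxyphenyl ring in the 4-methoxyphenyl member. In each ylide, C2 is triply bonded to N5, which carries a formal positive charge, and N5 is bonded to the methylene carbon C9, which carries a formal negative charge. The partner is the same terminal alkyne in both reactions: C6 bears a hydrogen atom, and C7 bears a methylene group that is bonded in turn to a carbon with two fluorine atoms. Two new bonds form in each reaction, C2-C6 and C9-C7, and no bond breaks as drawn. C6-C7 drops to a double bond, and the triple bond of the ylide becomes a carbon-nitrogen double bond. The changed group stands directly on C2, an atom that gains a bond; it is attached through a ring carbon, and the methoxy group stands para to C2 on that ring. Each product is a five-membered ring containing one nitrogen atom. The ring runs through C2, N5, C9, C7 and C6 in that order, with the fluorinated side chain on C7 and each member's group on C2.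

The level B3LYP-D3(BJ)/def2-SVP and the gas phase hold for every barrier here; the geometries come from B3LYP-D3(BJ)/def2-SVP for both kinds of energy, the harmonic frequencies from the same level; which barrier is the lower is said only for gaps over 1.0 kcal/mol; the zero of both barriers is the separated molecules; the zero-point-corrected energy is the electronic energy plus the zero-point energy of the harmonic vibrations.

For the hydrogen member the barrier in electronic energy is 6.6 kcal/mol, for the 4-methoxyphenyl member it is 5.1 kcal/mol: the 4-methoxyphenyl member has the lower one, by 1.5 kcal/mol.

In the zero-point-corrected energy one finds a barrier of 7.7 kcal/mol for the hydrogen member and of 5.7 kcal/mol for the 4-methoxyphenyl member: the 4-methoxyphenyl member has the lower one, by 2.0 kcal/mol.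

Going from electronic energy to the zero-point-corrected energy, the barrier of the hydrogen member moves by +1.1 kcal/mol, that of the 4-methoxyphenyl member by +0.6 kcal/mol; taken as the 4-methoxyphenyl member's barrier less the hydrogen member's, the gap is -1.5 kcal/mol in electronic energy and -2.0 kcal/mol in the zero-point-corrected energy, a move of 0.5 kcal/mol.

With 136 pairs of 153 reactions of this class counted, barriers move by 0.9 kcal/mol in the median, gaps by 0.2 kcal/mol, each taken without its sign; in eight of ten pairs the gap moves by 0.4 kcal/mol at most; the order that is called in electronic energy, in 99 pairs, stands in the zero-point-corrected energy in 94, is turned round in none and is too close to call in 5; the count holds this pair too.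

When a further pair of the class is taken up, carry the gap over from electronic energy to the zero-point-corrected energy unchanged and allow 0.4 kcal/mol, which covers eight cases of ten; against a gap's 0.2 kcal/mol, a barrier's own median move is 0.9 kcal/mol: twice as much or more; these numbers leave aside how near the harmonic treatment comes to the truth.

For this pair the gap's move is 0.5 kcal/mol: beyond the 0.4 kcal/mol of eight in ten; the pair's order holds: the 4-methoxyphenyl member has the lower barrier in electronic energy and in the zero-point-corrected energy.

How often such an estimate holds was counted on some computed cases of the class; for further cases it may hold less often.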